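`O=[C:5]([CH3:3])[CH2:9]CO`

The bonds at stake are C3-H9, C9-H9, C3-C5 and C5-C9 in `O=[C:5]([CH3:3])[CH2:9]CO>>[CH4:3].O=[C:5]=[CH:9]CO`. A carbon-hydrogen bond forms, a carbon-carbon bond breaks, a carbon-hydrogen bond breaks and a carbon-carbon single bond becomes a double bond: this pattern the step shares with the other members of its class, steps that start from one molecule, all from two public data sets, all recomputed alike. For the class it counts which bonds change and which of them share an atom, nothing else in the molecule; no member has more than 10 non-hydrogen atoms.

Note to self, reading the drawing: the reactant `[CH3:3][C:5](=O)[CH2:9]CO` is an open-chain methyl ketone. C5 is the carbonyl carbon, double-bonded to its oxygen and single-bonded to the methyl carbon C3 on one side and to the methylene carbon C9 on the other. C3 carries three hydrogens. C9 carries H9, a second hydrogen and a hydroxymethyl group, whose oxygen ends the chain as a hydroxyl group. C3-H9 forms, with H9 ending on the methyl carbon. C9-H9 breaks. C3-C5 breaks, which takes the methyl carbon off the carbonyl carbon. C5-C9 rises to a double bond. At the saddle point the reacting atoms C3, C5, C9 and H9 form a ring of four atoms. One molecule gives two. One is methane, `[CH4:3]`, with H9 as the fourth hydrogen on C3. The other is a ketene, `O=[C:5]=[CH:9]CO`: C5 bears its oxygen and C9 by double bonds, and C9 bears one hydrogen and the hydroxymethyl group.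

On geometries from B3LYP-D3(BJ)/def2-SVP throughout: electronic energies in the gas phase, with barriers from the minimum at the reactant end of the path. At B3LYP/def2-SVP this step's barrier is 89.7 kcal/mol, at B3LYP-D3(BJ)/def2-SVP 89.9 kcal/mol: a move by +0.2 kcal/mol. In its class, 309 steps computed alike, the same change comes to -0.2 kcal/mol in the median and to between -0.6 kcal/mol and +0.3 kcal/mol in eight of ten: this step lies inside that span. In the median the class hardly moves, by -0.2 kcal/mol: what matters is the allowance; for a next step of this class computed alike, add the class's median to its barrier at B3LYP/def2-SVP and allow 0.5 kcal/mol either way for the barrier at B3LYP-D3(BJ)/def2-SVP: in the class itself that held for eight of ten or more of the steps. Left as it stands, this step's 89.7 kcal/mol at B3LYP/def2-SVP lies 0.2 kcal/mol from its barrier at B3LYP-D3(BJ)/def2-SVP; adding the median gives 89.5 kcal/mol and leaves 0.4 kcal/mol: within the allowance; on this step the median added makes the miss larger, not smaller. This step belongs to the 309 steps counted.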